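`C[B:4](C)[O:9][CH:7]=[CH2:6].CCC[CH:2]=[O:8]`

C6-C2 and B4-O8 have to be made and O9-B4 has to be broken in the reaction as drawn, `C[B:4](C)[O:9][CH:7]=[CH2:6].CCC[CH:2]=[O:8]>>CCC[C@@H:2]([CH2:6][CH:7]=[O:9])[O:8][B:4](C)C`. The step drawn here, read from left to right, is an aldol addition of a boron enolate to an aldehyde over a ring of six in which boron passes from the enolate's oxygen to the aldehyde's. Two molecules stand on the left. In the boron enolate `[CH2:6]=[CH:7][O:9][B:4](C)C`, B4 carries two methyl groups and O9, and O9 is joined to C7. C7 bears one hydrogen and is joined by a double bond to C6, a methylene end. The aldehyde `CCC[CH:2]=[O:8]` is butanal: C2 holds one hydrogen and a propyl chain and is joined by a double bond to O8. A single molecule stands on the right, `CCC[C@@H:2]([CH2:6][CH:7]=[O:9])[O:8][B:4](C)C`, an aldehyde whose carbonyl group is made up of C7 and O9. C6-C7 drops to a single bond, C7-O9 rises to a double bond, and O8-C2 drops to a single bond. C6 is now a methylene group between C2 and C7. C2, a carbonyl carbon on the left, is a stereocentre on the right: it bears hydrogen, the propyl chain, O8 and C6, and the product is drawn with one configuration there. The energies are electronic, in the gas phase; each reaction energy is taken between the separate, relaxed molecules of the two sides; only the level of the energy changes: the geometries are those of B3LYP-D3(BJ)/def2-SVP. From M06-2X/def2-TZVP to ωB97M-V/def2-TZVP this step's reaction energy goes from -25.8 kcal/mol to -26.8 kcal/mol: a shift of -1.0 kcal/mol. Within the class, over 54 counted steps, the shift has its median at -0.7 kcal/mol; -1.0 kcal/mol to -0.2 kcal/mol holds eight of ten; among those counted, this step lies at the lower end of that span. For a further step in this class, take 0.7 kcal/mol off the value at M06-2X/def2-TZVP, and the result estimates its reaction energy at ωB97M-V/def2-TZVP, allowing 0.5 kcal/mol, that span's farthest reach from its median; such a margin covers the move from one level to the other and says nothing of the error left at the second. Applied to this step, the rule turns -25.8 kcal/mol into -26.5 kcal/mol (less 0.7 kcal/mol); the value computed at ωB97M-V/def2-TZVP is -26.8 kcal/mol, a gap of 0.3 kcal/mol, inside the margin.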